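Let us begin at the reactant end of the path, with both molecules written side by side on the board and every drawn bond in its original place. The reaction as drawn is `C/[N+:7]([O-:2])=[CH:1]/c1ccc(Cl)cc1.C[C:8]#[C:6]C(F)F>>C[N:7]1[O:2][C:6](C(F)F)=[C:8](C)[C@H:1]1c1ccc(Cl)cc1`.

As drawn, from left to right, this step is a 1,3-dipolar cycloaddition of a nitrone to an alkyne.

Take the molecule on the left, `C/[N+:7]([O-:2])=[CH:1]/c1ccc(Cl)cc1`. C1 carries one hydrogen and the chlorophenyl ring, and a double bond joins it to N7. N7 bears a methyl group and a formal positive charge, and O2, attached to N7, bears a formal negative charge. So C1, N7 and O2 make a chain of three atoms. The molecule on the right, `C[C:8]#[C:6]C(F)F`, has a triple bond between C8 and C6. C8 bears a methyl group, and C6 bears the difluoromethyl group.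

Now we write the product underneath: `C[N:7]1[O:2][C:6](C(F)F)=[C:8](C)[C@H:1]1c1ccc(Cl)cc1`. It holds a five-membered ring, and we can read it off as N7, O2, C6, C8, C1 and back to N7. No formal charges remain. Two bonds form, C1-C8 and O2-C6. So the chain end C1 is tied to the carbon with the methyl group, and the chain end O2 to the carbon with the difluoromethyl group. C1-N7, a double bond on the left, is a single bond on the right. C8-C6, a triple bond on the left, is a double bond on the right. At the transition state the reacting atoms form a ring of five atoms.

We need two conventions on the board. Here the level is B3LYP-D3(BJ)/def2-SVP in the gas phase, energies are told in electronic energy and a barrier is measured from the complex of the two partners, save where something else is named. Also, by bond order is meant the Wiberg bond order in the IAO basis, by charge the IAO charge.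

Let us put our eyes on the pairs C1 and C8, O2 and C6: 3% of the way along the stretch of the path in which the bonds change, the electronic energy at B3LYP-D3(BJ)/def2-SVP in the gas phase lies 12.1 kcal/mol above the complex of the two partners; C1-C8 measures 2.73 Å (bond order 0.05), O2-C6 measures 2.44 Å (0.07).

Where does the transition state lie? 45% of the stretch of the path in which the bonds change lies before the transition state.

How high is that saddle point? The calculation gives a 22.5 kcal/mol barrier above the complex of the two partners, in electronic energy at B3LYP-D3(BJ)/def2-SVP in the gas phase. Right beside it we write a 22.7 kcal/mol barrier above the complex of the two partners, in electronic energy at ωB97M-V/def2-TZVP//B3LYP-D3(BJ)/def2-SVP in the gas phase.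

How far have the bond changes come at that saddle point? Judged by how far the bond changes have come at the transition state, 34% on average (under 40% early, over 60% late), the transition state is early; the per cent of the stretch says where it lies on the way, which is another measure. Along the path the bonds change in one stage.

We return to C1-C8 and O2-C6: 100% of the way along the stretch of the path in which the bonds change, the electronic energy at B3LYP-D3(BJ)/def2-SVP in the gas phase lies 17.6 kcal/mol below the complex of the two partners; C1-C8 measures 1.58 Å (bond order 0.93), O2-C6 measures 1.43 Å (0.97). At 100% of that stretch the path is not yet at its end: the energy there lies 13.0 kcal/mol above the minimum at the product end of the path. For the path as a whole we write down a reaction energy of -30.6 kcal/mol between the minima at the two ends of the path, in electronic energy at B3LYP-D3(BJ)/def2-SVP in the gas phase.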